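Begin with the ring of atoms in which the bonds change, and to find it you need the reaction in front of you: `[CH2:9]=[N+:7]=[N-:5].C/[CH:1]=[CH:6]/CO>>C[C@@H:1]1[CH2:9][N:7]=[N:5][C@H:6]1CO`. Read the left side of the arrow. Diazomethane supplies three atoms in a row, C9, N7 and N5, and the alkene supplies two, C1 and C6. These reacting atoms form a ring of five atoms at the saddle point. What is the order round that ring? Walk it as the product is drawn: C9, N7, N5, C6, C1, and back to C9.

Now, what does each partner carry? C9 is a methylene end with two hydrogens, joined by a double bond to N7. N7 bears the formal positive charge, and N5, the terminal nitrogen, bears the formal negative charge. And the alkene? C1 carries a methyl group and C6 carries a hydroxymethyl group, so the two alkene carbons are different. Which end of the diazomethane chain goes to which carbon? The product answers that: C9 is bonded to C1, the carbon with the methyl group, and N5 is bonded to C6, the carbon with the hydroxymethyl group.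

How many bonds form? Two: C9-C1 forms and N5-C6 forms. C9-N7 drops to a single bond, and C1-C6 drops to a single bond. What about N7-N5? It is drawn as a double bond on both sides of the arrow. Every hydrogen stays on the atom that carried it, and the hydroxyl oxygen stays on its own carbon, outside the ring of the product. The two formal charges on the nitrogens are gone in the product, which is drawn neutral. C1 and C6 are stereocentres in the product as drawn.

So how high is the saddle point that carries all of this?

Energies are electronic, at B3LYP-D3(BJ)/def2-SVP; the barrier is counted from the complex of the two partners; each number in a solvent rests on single points at the gas-phase geometries and is set against the gas phase; 0.5 kcal/mol or less counts as about the same. In the calculation, the step that joins the two molecules has a barrier of 19.1 kcal/mol in the gas phase. Acetonitrile raises the barrier by 0.3 kcal/mol in the conductor-like model and lowers it by 0.2 kcal/mol in SMD: both count as about the same as in the gas phase. Toluene raises the barrier by 0.2 kcal/mol in the conductor-like model and lowers it by 0.2 kcal/mol in SMD: both count as about the same as in the gas phase. Acetonitrile and toluene leave the barrier about where the other does, 0.1 kcal/mol apart, both in the conductor-like model. The charges are IAO charges. The labelled atoms are C9, N7 and N5 of diazomethane and C1 and C6 of the alkene, where C9-C1 and N5-C6 form and C9-N7 and C1-C6 drop to single bonds. The labelled atoms bear 0.23 e less charge, whatever its sign, at the transition state than at the reactant end of the path. In every 100 steps computed alike whose labelled atoms bear over 0.10 e less charge, signs aside, at the transition state, acetonitrile in the conductor-like model lowers the barrier in 31, raises it in 33 and leaves it about the same in 36: this step belongs to the 36 with about the same barrier; in SMD acetonitrile leaves this step's barrier about the same.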